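`[Pd+:5](<-[OH:4][B-:2]([c:3]1sccc1)(O)O)([c:1]1cnn2c1nnc(c2C)C)<-[P:6](C1CCCCC1)(C1CCCCC1)c1c(cccc1)-c1c(OC)cccc1OC`

The fused heteroaryl group is bound to Pd5 through C1, and the thienyl group is bound to B2 through C3. The step is drawn here: `[Pd+:5](<-[OH:4][B-:2]([c:3]1sccc1)(O)O)([c:1]1cnn2c1nnc(c2C)C)<-[P:6](C1CCCCC1)(C1CCCCC1)c1c(cccc1)-c1c(OC)cccc1OC>>[Pd:5](<-[OH:4][B:2](O)O)(<-[P:6](C1CCCCC1)(c1ccccc1-c1c(cccc1OC)OC)C1CCCCC1)([c:1]1cnn2c(C)c(C)nnc21)[c:3]1sccc1`. What happens here is a transmetalation from boron to palladium. The hydroxyl oxygen O4 links Pd5 to B2, and B2 carries two further hydroxyl groups. This is a single step of the cycle, from a complex treated as already formed. The phosphine is dimethoxybiphenylyl dicyclohexylphosphine, bound through P6. The drawing leaves it out, but C3 bridges B2 and Pd5 from the start. The start therefore holds a ring of Pd5, O4, B2 and C3. The origin of the coordinates and energies is a neural network potential, OrbMol v2.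

The forecaster, seeing only the drawing, took the start as a pre-organised ring in which little had to reorganise and no ligand had to leave. It reasoned that the electron-rich thienyl carbon beside sulfur was a good migrating group, moving from a negatively charged boronate towards an electron-poor cationic metal. It therefore called the barrier low, mostly the cost of stretching C3-B2 while boron began to flatten. It placed the saddle point fairly early to central, with C3 bridging both centres and its bond to palladium resembling a stretched sigma bond. For the finish it pictured a neutral palladium centre holding both aryl groups, with boric acid weakly attached through O4. It argued that lost charge separation, a strong metal-carbon bond and neutral trigonal boron outweighed the weakened O4 contact and the neighbouring aryl groups, and it committed to a clearly downhill step.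

The first part of the answer concerns the energy. The measure is gas-phase electronic energy, from the starting form. The calculation places a saddle point 9.6 kcal/mol above the start. One starting conformer stands behind the barrier. The forecast of 8.0 kcal/mol for the barrier ended up 1.6 kcal/mol too low. The same profile gives 10.9 kcal/mol for the reverse step. The second minimum sits 1.3 kcal/mol below the first. The forecast of -18.0 kcal/mol for end minus start lay 16.7 kcal/mol too low. The potential approximates ωB97M-V in def2-TZVPD.

The second part of the answer concerns the geometry. The bond Pd5-C3 is completed, and C3-B2 is lost. At the outset Pd5-C3 is 2.35 Å, at the top 2.15 Å, at the finish 2.03 Å. On the forming bond at the transition state the forecaster said 2.25 Å, which is 0.10 Å too long. C3-B2 is 1.65 Å at the outset and 2.00 Å at the top. The guess of 1.85 Å for the breaking bond at the saddle point ended up 0.15 Å too short. Around Pd5, C3 faces P6 and O4 faces C1 at the top. At the outset the angle C1-Pd5-C3 is 107°, at the top 91°, at the finish 85°. The angle P6-Pd5-C3 runs from 174° at the top to 176° at the finish. Pd5-P6 runs from 2.28 Å at the outset to 2.33 Å at the top and to 2.40 Å at the finish. The last two entries complete the picture at boron. B2-O4 is 1.54 Å at the outset, 1.47 Å at the top and 1.40 Å at the finish. At the top the sum of the three oxygen-boron-oxygen angles at B2 comes to 342°; it is 330° at the outset and 360° at the finish.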